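Let me look at what is drawn. The step is `C[C:4](=O)[O:7]/[C:2](C)=[C:9](/[N+](=O)[O-])[C:6](C(F)(F)F)=[O:1]>>C[C:4](=O)[O:1]/[C:6](C(F)(F)F)=[C:9](/[N+](=O)[O-])[C:2](C)=[O:7]`. C9 carries the nitro group. C6 carries the trifluoromethyl group, and O1 is its carbonyl oxygen. C2 carries a methyl group and O7. O7 bears the acetyl group, whose carbonyl carbon is C4.

As drawn, from left to right, this step is a 1,5-shift of an acyl group between the two oxygens of an enol ester of a 1,3-dicarbonyl compound.

I write down the bonds. O1-C4 forms and O7-C4 breaks. C6-C9 rises to a double bond, and C2-O7 rises to a double bond. O1-C6 drops to a single bond, and C9-C2 drops to a single bond.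

Before any number, I take up the blind forecast. The forecaster pictured a nucleophilic attack at a carbonyl carbon. The forecaster reasoned that the nitro and trifluoromethyl groups would make O1 a poor nucleophile. The forecaster argued that the same groups would stabilize the partial negative charge on the oxygen losing the acyl group. For the overall energy, the forecaster thought the free trifluoromethyl ketone carbonyl of the reactant would be a relatively unhappy one. It mistakenly expected the free methyl ketone of the product to be a better conjugated acceptor, though a trifluoromethyl ketone is the stronger acceptor of the two. It concluded that the step should run downhill.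

Now I need an energy. Unless something else is named, an energy here is an electronic energy at ωB97M-V/def2-TZVP on geometries from B3LYP-D3(BJ)/def2-SVP in the gas phase, and a barrier is counted from the reactant at its lowest located minimum. The calculation gives a barrier in electronic energy above the reactant at its lowest located minimum at ωB97M-V/def2-TZVP//B3LYP-D3(BJ)/def2-SVP in the gas phase that comes to 14.9 kcal/mol. The blind forecast of 26.0 kcal/mol for the barrier in electronic energy above the reactant at its lowest located minimum at ωB97M-V/def2-TZVP//B3LYP-D3(BJ)/def2-SVP in the gas phase was 11.1 kcal/mol too high.

I go through the kinds of energy one at a time. With zero-point energy I land on a barrier in electronic energy with zero-point energy above the reactant at its lowest located minimum at ωB97M-V/def2-TZVP//B3LYP-D3(BJ)/def2-SVP in the gas phase that comes to 14.6 kcal/mol. Enthalpy comes next, with a barrier in enthalpy above the reactant at its lowest located minimum at ωB97M-V/def2-TZVP//B3LYP-D3(BJ)/def2-SVP in the gas phase that comes to 13.9 kcal/mol.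

A free energy for a dissolved species refers to a standard state, a fixed reference concentration of that species. Here I note a barrier in free energy (harmonic, 1 M) above the reactant at its lowest located minimum at ωB97M-V/def2-TZVP//B3LYP-D3(BJ)/def2-SVP in the gas phase that comes to 16.2 kcal/mol. Beside it I note a barrier in free energy (low modes after Grimme, 1 M) above the reactant at its lowest located minimum at ωB97M-V/def2-TZVP//B3LYP-D3(BJ)/def2-SVP in the gas phase that comes to 15.6 kcal/mol.

Now I hold the geometries and change the level. Keeping the structures of the saddle point and of the minima on both sides as B3LYP-D3(BJ)/def2-SVP gave them, the barrier in electronic energy above the reactant at its lowest located minimum in the gas phase is 12.0 kcal/mol at B3LYP-D3(BJ)/def2-SVP, 12.1 kcal/mol at B3LYP-D3(BJ)/6-31G(d), 14.7 kcal/mol at ωB97X-D/6-311+G(d,p), 15.4 kcal/mol at ωB97X-D/def2-TZVP and 14.9 kcal/mol at ωB97M-V/def2-TZVP.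

I try a solvent last. Going from the gas phase to the SMD (solvation model based on density) continuum model of acetonitrile at B3LYP-D3(BJ)/def2-SVP, in electronic energy, moves the barrier, counted from the reactant at its lowest located minimum, by 0.1 kcal/mol, which counts as about the same.

Where does the step lead? The path has a reaction energy in electronic energy between the minima at the two ends of the path at ωB97M-V/def2-TZVP//B3LYP-D3(BJ)/def2-SVP in the gas phase that comes to 1.4 kcal/mol. The blind forecast of -4.0 kcal/mol for the reaction energy in electronic energy between the separate, relaxed molecules of the two sides at ωB97M-V/def2-TZVP//B3LYP-D3(BJ)/def2-SVP in the gas phase was 5.7 kcal/mol too low.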